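`C=C/[CH:9]=[N+:4](/C)[CH2-:1].CO[CH:7]=[CH2:3]`

When the group on C7 changes from methoxy to cyanomethyl, what happens to the barrier of this cycloaddition?

Begin with what the drawing settles. The methoxy member runs as `C=C/[CH:9]=[N+:4](/C)[CH2-:1].CO[CH:7]=[CH2:3]>>C=C[C@@H:9]1[N:4](C)[CH2:1][C@@H:7](OC)[CH2:3]1`, and the cyanomethyl member as `C=C/[CH:9]=[N+:4](/C)[CH2-:1].N#CC[CH:7]=[CH2:3]>>C=C[C@@H:9]1[N:4](C)[CH2:1][C@@H:7](CC#N)[CH2:3]1`. The partner that carries the group is `CO[CH:7]=[CH2:3]` in the one and `N#CC[CH:7]=[CH2:3]` in the other, while `C=C/[CH:9]=[N+:4](/C)[CH2-:1]` serves in both. Two bonds form, C9-C3 and C1-C7, and C9, N4, C1, C7 and C3 end up in a ring of five atoms. The varied group sits directly on C7, an atom that gains a bond. C3, the other alkene carbon, gains one too and carries only hydrogens.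

Two things have to be known. How high is each barrier? And does anything at the transition state differ between the members? Before any energy, the terms: what follows is electronic energy at ωB97M-V/def2-TZVP on geometries from B3LYP-D3(BJ)/def2-SVP in the gas phase wherever nothing else is named, with each barrier counted from the separated molecules. On the barrier itself, going from the methoxy member to the cyanomethyl member lowers the barrier in electronic energy above the separated molecules at ωB97M-V/def2-TZVP//B3LYP-D3(BJ)/def2-SVP in the gas phase by 5.9 kcal/mol, from 5.5 kcal/mol to -0.4 kcal/mol.

A gap in energy says nothing yet about the bonds. Each transition state has the reacting atoms in a ring of five atoms and is endo, with methoxy as the reference group in the one member and cyanomethyl in the other. The bond to ask about is C1-C7, closing on the carbon that bears the group. Then comes C9-C3. How far has each come in each member, and how evenly do they change? A measure has to be fixed: bond orders are Wiberg bond orders in the IAO basis, at B3LYP-D3(BJ)/def2-SVP. Set side by side, the two members are about the same in the mean share of their change in bond order that the two forming bonds have made, the share of its change in bond order that C9-C3 has made, the share of its change in bond order that C1-C7 has made and the synchronicity, all at the transition state.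

Where on the path does the saddle point stand? In the calculation, the transition state is early in both members.

That leaves the end of the step. On the way to the product, C9-N4 and C3-C7 drop to single bonds. What energy does each member reach there? For the two products, the reaction energy in electronic energy between the separate, relaxed molecules of the two sides at ωB97M-V/def2-TZVP//B3LYP-D3(BJ)/def2-SVP in the gas phase for the methoxy member, -65.0 kcal/mol, is higher than that for the cyanomethyl member, -69.8 kcal/mol.

One check remains: how far does the effect on the barrier hang on the level of theory? In the calculation that made the geometries, the barrier in electronic energy above the separated molecules at B3LYP-D3(BJ)/def2-SVP in the gas phase for the cyanomethyl member, -2.9 kcal/mol, is lower than that for the methoxy member, 3.0 kcal/mol.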